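Reacting ends, as drawn in `COC[C:7]#[N+:9][N-:6][CH:3]=[CH2:1]>>COC[C:7]1=[N:9][N:6]=[CH:3][CH2:1]1`: C7 carries a methoxymethyl group, C1 is the methylene end of the vinyl group on N6, and C3, the inner vinyl carbon, has one hydrogen. As drawn, from left to right, this step is a 1,5-electrocyclisation of an N-vinyl nitrile imine. Left side: an open chain, with the nitrile imine part running C7, N9, N6, a formal plus on N9, a formal minus on N6, C7-N9 drawn triple and C3-C1 drawn double. Right side: an uncharged five-membered ring holding C7, N9, N6, C3 and C1. The one new bond is C7-C1, which closes that ring. No bond is gone outright. C7-N9 drops to a double bond, C3-C1 drops to a single bond, and N6-C3 rises to a double bond. Both formal charges are gone on the product side. The two levels differ in how the energy is computed, not in the structures: the geometries are those of B3LYP-D3(BJ)/def2-SVP; the comparison is of electronic energies in the gas phase; each reaction energy is taken between the reactant and the product, each at its lowest located minimum. The reaction energy of this step is -37.5 kcal/mol at B3LYP-D3(BJ)/def2-SVP, -49.3 kcal/mol at ωB97M-V/def2-TZVP, a shift of -11.8 kcal/mol. For this class (133 counted steps), the median shift is -11.2 kcal/mol, with eight of ten between -12.4 kcal/mol and -10.3 kcal/mol; this step, one of those counted, lies inside that span. With a further step of this class in hand, take 11.2 kcal/mol off its reaction energy at B3LYP-D3(BJ)/def2-SVP to estimate the one at ωB97M-V/def2-TZVP; 1.2 kcal/mol is the margin (how far that span reaches from its median); the margin tells how well the one level can stand in for the other in this class, not how accurate either is. Worked on this step, -37.5 kcal/mol less 11.2 kcal/mol makes -48.7 kcal/mol; the calculation at ωB97M-V/def2-TZVP has -49.3 kcal/mol; the difference, 0.6 kcal/mol, is inside the margin.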